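`C1COC([C:9]2=[CH:8][CH:5]=[CH:4][C@H:2]2[SiH3:6])O1`

Two bonds are at stake, Si6-C4, which forms, and Si6-C2, which breaks, in `C1COC([C:9]2=[CH:8][CH:5]=[CH:4][C@H:2]2[SiH3:6])O1>>C1COC([C:9]2=[CH:2][C@H:4]([SiH3:6])[CH:5]=[CH:8]2)O1`.

The step drawn here, read from left to right, is a [1,5]-sigmatropic shift of a silyl group around a cyclopentadiene ring.

Read the reactant from its labels. The carbon ring has five members. Its atoms are C2, C4, C5, C8 and C9. C2 is the saturated ring carbon: it carries one hydrogen and the silyl group with Si6, and it is bonded to C4 and C9. C4, C5 and C8 each carry one hydrogen, and C9 carries none. C4-C5 and C8-C9 are drawn as double bonds, and C5-C8 is drawn as a single bond between them. The other ring of the molecule also has five members, two of them oxygen atoms. It is joined to C9 through the carbon between those two oxygens, and it is drawn alike on both sides of the arrow.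

Now the product. C2 and C4 are directly bonded in the ring, so the silyl group moves to the next ring atom. C4 is now the saturated ring carbon, with one hydrogen and Si6 on it, while C2 keeps one hydrogen. C2-C9 rises to a double bond and C5-C8 rises to a double bond. C4-C5 drops to a single bond and C8-C9 drops to a single bond. Two things are open: where the transition state lies on the path, and how high it stands.

Unless the sentence names something else, read every energy as electronic energy at B3LYP-D3(BJ)/def2-SVP in the gas phase and every barrier as measured from the minimum at the reactant end of the path, and by bond order is meant the Wiberg bond order in the IAO basis. Si6 is the atom to watch, with its distances to C4 and C2. At 26% of the stretch of the path in which the bonds change, the electronic energy at B3LYP-D3(BJ)/def2-SVP in the gas phase is 10.6 kcal/mol above the minimum at the reactant end of the path, with Si6-C4 at 2.35 Å (bond order 0.17), Si6-C2 at 2.00 Å (0.68).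

Where does the transition state lie? 45% of the stretch of the path in which the bonds change lies before the transition state. The two forming and breaking bonds have made 54% of their change in bond order at the transition state, on average: by that measure (under 40% early, over 60% late) it is central; where it lies on the way, in per cent of the stretch, is another measure. The path runs in one stage.

How high does the transition state stand? The climb comes out as a 16.2 kcal/mol barrier at B3LYP-D3(BJ)/def2-SVP in the gas phase, in electronic energy, above the minimum at the reactant end of the path. Beside it stands a 14.2 kcal/mol barrier at ωB97M-V/def2-TZVP//B3LYP-D3(BJ)/def2-SVP in the gas phase, in electronic energy, above the minimum at the reactant end of the path.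

Now Si6 again, with the same two carbons, C4 and C2. At 75% of the stretch of the path in which the bonds change, the electronic energy at B3LYP-D3(BJ)/def2-SVP in the gas phase is 9.4 kcal/mol above the minimum at the reactant end of the path, with Si6-C4 at 1.96 Å (bond order 0.73), Si6-C2 at 2.48 Å (0.10).

At 75% of that stretch the path is not yet at its end: the energy there lies 6.7 kcal/mol above the minimum at the product end of the path. The calculation arrives at a reaction energy of 2.7 kcal/mol at B3LYP-D3(BJ)/def2-SVP in the gas phase, in electronic energy, between the minima at the two ends of the path.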